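Bonds to make and break here, labels as drawn: `C[C@@H:6]1[CH:4]=[CH:2][CH2:5][S:8]1(=O)=O>>C/[CH:6]=[CH:4]\[CH:2]=[CH2:5].O=[S:8]=O`.

The step drawn here, read from left to right, is a cheletropic loss of sulfur dioxide from a 3-sulfolene to a diene.

C6-S8 and C5-S8 are the two bonds that break, and both belong to S8. C6-C4 rises to a double bond, and so does C2-C5, while C4-C2 drops to a single bond. No bond forms between atoms that start apart: the three carbon-carbon changes all sit on bonds already drawn in the reactant.

Now the reactant itself. It is a five-membered ring of S8, C6, C4, C2 and C5, with its one ring double bond between C4 and C2. S8 stands between C6 and C5 and carries two oxygens, each doubly bonded, and both oxygens stay on S8. C6 is the one substituted ring carbon: it bears a methyl group and a hydrogen, and it is drawn as a stereocentre with a set configuration. C5 is a methylene with two hydrogens and nothing else on it. C4 and C2 bear one hydrogen each, and no bond to hydrogen changes anywhere in the step.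

In the product the ring is gone. Four carbons, C6, C4, C2 and C5, make up the diene, and the methyl group on C6 is a fifth carbon outside it. C5 is now a terminal methylene. C6 is no longer a stereocentre, and its new double bond to C4 is drawn cis, with the methyl group and C2 on the same side. S8 leaves with its two oxygens as a separate molecule, bonded to no carbon.

On geometries from B3LYP-D3(BJ)/def2-SVP throughout: electronic energies in the gas phase, with barriers from the reactant at its lowest located minimum.

This step's barrier reads 35.1 kcal/mol at M06-2X/def2-TZVP and 37.5 kcal/mol at ωB97M-V/def2-TZVP, a move by +2.4 kcal/mol.

In its class, 477 steps computed alike, the same change comes to +2.1 kcal/mol in the median and to between +1.7 kcal/mol and +2.7 kcal/mol in eight of ten: this step lies inside that span.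

What to allow for on a next step of this class computed alike: 0.6 kcal/mol around the barrier at M06-2X/def2-TZVP with the class's median added, as in eight of ten or more of these steps.

Tried on this step: 37.2 kcal/mol expected, 37.5 kcal/mol found at ωB97M-V/def2-TZVP: off by 0.3 kcal/mol, inside the allowance.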